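The reactant end of this path holds two partners, each with a carbon-nitrogen triple bond, and the step as drawn runs `CC(C)[C:4]#[N+:9][O-:1].CCS(=O)(=O)[C:8]#[N:3]>>CCS(=O)(=O)[c:8]1[o:1][n:9][c:4](C(C)C)[n:3]1`. In `CC(C)[C:4]#[N+:9][O-:1]`, C4 carries the isopropyl group and is triply bonded to N9, and N9 bears O1, with a positive formal charge on N9 and a negative one on O1. In `CCS(=O)(=O)[C:8]#[N:3]`, C8 carries the ethylsulfonyl group and is triply bonded to N3. On the reactant side O1 is bonded only to N9, and N3 is bonded only to C8.

The step drawn here, read from left to right, is a 1,3-dipolar cycloaddition of a nitrile oxide to a cyano group.

Two bonds form, C4-N3 and O1-C8, and they close a ring of five atoms. The nitrile oxide supplies three of the ring atoms, C4, N9 and O1, and the cyano group supplies the other two, N3 and C8. In the ring as drawn, O1 lies between N9 and C8, and N3 lies between C4 and C8. The drawn ring also contains C4-N9 and N3-C8, both triple on the reactant side. The sulfur atom stays outside the ring, bonded to C8, to the ethyl group and to its two oxygens. The isopropyl group likewise stays outside the ring, on C4.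

Two conventions apply to all that comes. Here the level is B3LYP-D3(BJ)/def2-SVP in the gas phase, energies are told in electronic energy and a barrier is measured from the complex of the two partners, save where something else is named. The charges are IAO charges and the bond orders are of Wiberg's kind, in the IAO basis.

How far apart do C4 and N3, and O1 and C8, stand on the climb? 25% into the stretch of the path in which the bonds change, the electronic energy at B3LYP-D3(BJ)/def2-SVP in the gas phase stands at 12.4 kcal/mol above the complex of the two partners; C4-N3 is 2.20 Å long (bond order 0.18), O1-C8 is 2.27 Å long (0.17).

Where does the transition state lie? The transition state comes at 35% of the stretch of the path in which the bonds change.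

How high does that point stand? The saddle point carries a 13.4 kcal/mol barrier above the complex of the two partners, in electronic energy at B3LYP-D3(BJ)/def2-SVP in the gas phase. Beside that figure stands a 15.6 kcal/mol barrier above the complex of the two partners, in electronic energy at ωB97M-V/def2-TZVP//B3LYP-D3(BJ)/def2-SVP in the gas phase.

How far have the two forming bonds come at the saddle point, judged by their bond orders? Early or late is judged here by the bond orders: on average the two forming bonds have come 22% of their way at the transition state (early under 40%, late over 60%), which makes it early; the place on the way, in per cent of the stretch, is a second measure.

Along the path the bonds change in one stage.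

And what do C4-N3 and O1-C8 look like on the other side of the saddle point? 74% into the stretch of the path in which the bonds change, the electronic energy at B3LYP-D3(BJ)/def2-SVP in the gas phase stands at 10.8 kcal/mol below the complex of the two partners; C4-N3 is 1.60 Å long (bond order 0.92), O1-C8 is 1.76 Å long (0.70).

At 74% of that stretch the path is not yet at its end: the energy there lies 37.3 kcal/mol above the minimum at the product end of the path. The whole step has a reaction energy of -48.1 kcal/mol between the minima at the two ends of the path, in electronic energy at B3LYP-D3(BJ)/def2-SVP in the gas phase.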